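Which bonds have to be made in `c1ccc([C:6]#[N+:2][CH2-:3])cc1.FC(F)(F)OC[C:1]#[CH:8]>>FC(F)(F)OC[C:1]1=[CH:8][C:6](c2ccccc2)=[N:2][CH2:3]1`? You need two new ones, C6-C8 and C3-C1, and when you look for a bond that breaks, you find none in the drawing. As drawn, from left to right, this step is a 1,3-dipolar cycloaddition of a nitrile ylide to an alkyne.

Start with what the ylide brings to the reaction. You can see that C6 carries a phenyl group and is tied to N2 by a triple bond. N2 bears the formal plus charge, and C3, a methylene end with two hydrogens, bears the formal minus charge. And what does the alkyne bring? It is a terminal alkyne: C8 carries one hydrogen, and C1 carries a methylene group whose oxygen leads on to a trifluoromethyl group. What becomes of the two triple bonds? C8-C1 is triple in the alkyne and double in the product, and the link between C6 and N2 likewise goes from triple in the ylide to double in the product. Now count the atoms of the new ring: you get a five-membered ring, with C3 standing between N2 and C1, and C6 standing between N2 and C8. Where have the formal charges gone? The product as drawn carries neither of them.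

As its zero a barrier has the separated molecules; one level serves throughout, B3LYP-D3(BJ)/def2-SVP, and the energies are electronic; a solvent model enters by single points alone, on the geometries optimised in the gas phase. In the gas phase this step's barrier is 2.2 kcal/mol; in a conductor-like polarizable continuum model of acetonitrile it is 3.2 kcal/mol; the shift with the change of medium is +1.0 kcal/mol. Among the steps counted for the class, 305 in all, the shifts centre on a median of +1.8 kcal/mol, with eight of ten inside +1.1 kcal/mol to +2.6 kcal/mol; this step belongs to those counted and lies below that span. Should a further step of the class come up, add 1.8 kcal/mol to the value in the gas phase, and the result estimates that step's barrier in the conductor-like model of acetonitrile; the margin on that is 0.8 kcal/mol, the span's greatest distance from the median; the margin is on the shift alone, not on how true the continuum model is. With this step's own numbers the rule reads 2.2 kcal/mol plus 1.8 kcal/mol, or 4.0 kcal/mol, beside 3.2 kcal/mol computed in the conductor-like model of acetonitrile; the gap, 0.8 kcal/mol, lies inside the margin; with nothing added the gap would be 1.0 kcal/mol; a step past the span's end nearer the median may still be inside the margin, which goes by the longer side.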